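Start with the groups on the reacting atoms. In `CC(=O)[CH:5]=[N+:2]=[N-:3]` an acetyl group sits on C5, the diazo carbon. In `C=[N+]=[N-]` that same carbon carries hydrogen and nothing else. Both diazo partners meet the same alkyne, `C[C:8]#[C:7]COC`, where C7 bears a methoxymethyl group and C8 bears a methyl group. Here is the acetyl case as drawn: `CC(=O)[CH:5]=[N+:2]=[N-:3].COC[C:7]#[C:8]C>>COC[C:7]1=[C:8](C)[N:3]=[N:2][C@@H:5]1C(C)=O`. Can you see which bonds are new? Two bonds form, C5-C7 and N3-C8, and they close a five-membered ring of C5, N2, N3, C8 and C7. The one change in the structure therefore sits directly on an atom that gains a bond.

What would you expect from the structures alone? The forecaster reasoned that the alkyne would be an ordinary partner. It reasoned that the filled orbital of the diazo partner would give electrons to the empty orbital of the alkyne. The forecaster thought that the barrier would follow the height of that filled orbital. It reasoned that the acetyl group would pull electron density off C5 and would lower that orbital. It expected conjugation of the carbonyl group with the diazo unit to stabilize the reactant. The forecaster concluded that the hydrogen member should have the lower barrier. The forecaster guessed a size for the gap as well.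

Unless the sentence names something else, read every energy as electronic energy at ωB97M-V/def2-TZVP on geometries from B3LYP-D3(BJ)/def2-SVP in the gas phase and every barrier as measured from the separated molecules. On the two barriers, the blind forecast that the hydrogen member would have the lower barrier holds: the barrier in electronic energy above the separated molecules at ωB97M-V/def2-TZVP//B3LYP-D3(BJ)/def2-SVP in the gas phase for the acetyl member, 18.8 kcal/mol, is higher than that for the hydrogen member, 16.4 kcal/mol. The blind forecast of 4.0 kcal/mol for the gap by which the hydrogen member would lie below the other, both barriers taken in electronic energy above the separated molecules at ωB97M-V/def2-TZVP//B3LYP-D3(BJ)/def2-SVP in the gas phase, came out 1.6 kcal/mol too large, which counts as a hit. What does the acetyl group do to the barrier, then? In the calculation, the barrier in electronic energy above the separated molecules at ωB97M-V/def2-TZVP//B3LYP-D3(BJ)/def2-SVP in the gas phase of the acetyl member lies 2.4 kcal/mol above that of the hydrogen member.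

Turn now to the transition states, where the bond orders are of Wiberg's kind, in the IAO basis and the charges are IAO charges, at B3LYP-D3(BJ)/def2-SVP. The transition state is early in both members. The acetyl group stands on C5, and C5-C7 is the new bond at that atom. How long is it at the saddle point? The optimised structures have a C5-C7 distance of 2.24 Å at the transition state of the hydrogen member and a C5-C7 distance of 2.27 Å at the transition state of the acetyl member. Now take N3-C8, the new bond at the terminal nitrogen. N3-C8 at the transition state of the hydrogen member, 2.37 Å, is longer than that bond at the transition state of the acetyl member, 2.22 Å. How evenly do C5-C7 and N3-C8 change in the acetyl member? C5-C7 and N3-C8 are about equally far along at the transition state of the acetyl member.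

What charge sits on the reacting atoms of the diazo unit? At C5, the charge on C5 at the transition state of the hydrogen member, -0.28 e, is more negative than that at the transition state of the acetyl member, -0.17 e. At the other end of the unit, the charge on N3 at the transition state of the hydrogen member, -0.11 e, is more negative than that at the transition state of the acetyl member, -0.08 e. On the alkyne side, the two members are about the same in the charge on C7 and the charge on C8, all at the transition state.

Where does the step end? The reaction energy in electronic energy between the separate, relaxed molecules of the two sides at ωB97M-V/def2-TZVP//B3LYP-D3(BJ)/def2-SVP in the gas phase for the hydrogen member, -57.3 kcal/mol, is lower than that for the acetyl member, -50.1 kcal/mol.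

Does the barrier go along with the N3-C8 distance at the transition state?

In this pair the lower barrier in electronic energy above the separated molecules at ωB97M-V/def2-TZVP//B3LYP-D3(BJ)/def2-SVP in the gas phase goes with the longer N3-C8 distance at the transition state.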